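`C[B:5](C)[CH2:6][C:8](C)=[O:3]>>C[B:5](C)[O:3][C:8](C)=[CH2:6]`

`C[B:5](C)[CH2:6][C:8](c1c(F)c(F)c(F)c(F)c1F)=[O:3]>>C[B:5](C)[O:3][C:8](c1c(F)c(F)c(F)c(F)c1F)=[CH2:6]`

As drawn, from left to right, either reaction is a 1,3-shift of boron from carbon to oxygen in an alpha-boryl ketone.

In the methyl member and the pentafluorophenyl member alike, the boron atom B5 carries two methyl groups and is bonded to the methylene carbon C6. C6 is bonded to the carbonyl carbon C8, and C8 is double-bonded to the oxygen O3. Each reactant is a ketone with a dimethylboryl group on the carbon next to the carbonyl carbon. In both reactions, the new bond B5-O3 forms and B5-C6 breaks, so that boron passes from C6 to O3. In the same step, C8-O3 drops to a single bond and C6-C8 rises to a double bond.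

The one group that differs stands on C8: a methyl group in the methyl member and a pentafluorophenyl group in the pentafluorophenyl member. That second group is a six-membered carbon ring, attached through one ring carbon, with a fluorine atom on each of the other five. C8 keeps the same three neighbours on both sides of the arrow: C6, O3 and the varied group. It is the atom shared by C6-C8 and C8-O3, which places the varied group directly on it and next to C6 and O3. B5 is separated from C8 by C6 in the reactant and by O3 in the product. Each product is a boron enolate: O3 links the dimethylboryl group to C8, and C6 is a terminal methylene carbon double-bonded to C8.

A gap is called only where it is larger than 1.0 kcal/mol; every barrier below is an electronic energy at B3LYP-D3(BJ)/def2-SVP; the zero of both barriers is the reactant at its lowest located minimum; each structure is the one optimised in the gas phase, with the solvent model added by a single-point calculation. In the gas phase the barrier is 9.7 kcal/mol for the methyl member and 12.2 kcal/mol for the pentafluorophenyl member: the two lie 2.5 kcal/mol apart, and the methyl member has the lower barrier. In a conductor-like polarizable continuum model of toluene, the methyl member has a barrier of 10.2 kcal/mol and the pentafluorophenyl member one of 12.8 kcal/mol; the gap is 2.6 kcal/mol, and the lower barrier is the methyl member's. The change from the gas phase to the conductor-like model of toluene moves the methyl member's barrier by +0.5 kcal/mol and the pentafluorophenyl member's by +0.6 kcal/mol; the gap, the pentafluorophenyl member's barrier less the methyl member's, goes from +2.5 kcal/mol to +2.6 kcal/mol: a move of 0.1 kcal/mol. Over 30 counted pairs, made of 35 reactions of this class, the median size of a barrier's move is 0.5 kcal/mol, that of a gap's move 0.3 kcal/mol; 0.8 kcal/mol or less is the move of eight gaps in ten; of the 23 pairs whose gap is called in the gas phase, the order in the conductor-like model of toluene is the same in 22, the reverse in none and too close to call in 1; this pair is among those counted. As for a further pair of this class, the estimate of the gap in the conductor-like model of toluene is the gap in the gas phase, to within 0.8 kcal/mol in eight cases of ten; a barrier by itself moves by 0.5 kcal/mol in the median, more than a gap (0.3 kcal/mol) but less than twice as far; the 0.8 kcal/mol comes from the spread of the gaps' moves and says nothing of the error of the continuum model. This pair's gap moves by 0.1 kcal/mol, within the allowance of 0.8 kcal/mol; the pair's order holds: the methyl member has the lower barrier in the gas phase and in the conductor-like model of toluene.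

How often such an estimate holds was counted on some computed cases of the class; for further cases it may hold less often.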